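Which bonds have to be made and broken, label by label, in `COC[CH2:6][C:2](C)(C)[N+:5](=[O:8])[O-:7]>>COC[CH:6]=[C:2](C)C.[N:5](=[O:8])[OH:7]`?

The step drawn here, read from left to right, is a five-centre loss of nitrous acid from a nitroalkane.

H6-O7 forms, H6-C6 breaks and C2-N5 breaks. C6-C2 rises to a double bond.

What are the molecules on each side? The reactant `COC[CH2:6][C:2](C)(C)[N+:5](=[O:8])[O-:7]` is a saturated chain with a methoxy group at one end and a nitro group on C2. The products are `COCC=C(C)C`, an alkene that bears a methoxy group, and `O=NO`, nitrous acid.

What sits at the reacting atoms? C2 carries two methyl groups besides N5 and C6. C6 carries H6, a second hydrogen, and a methylene group bound to the methoxy oxygen. N5 carries O7 and O8, drawn with a single bond to O7 and a double bond to O8. In the reactant, N5 has a formal positive charge and O7 a formal negative charge.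

Where does the hydrogen end up? H6 passes from C6 to O7, an oxygen of the same nitro group whose nitrogen is bound to C2. In nitrous acid, O7 stands between N5 and H6, and no formal charge remains on either N5 or O7.

Every barrier is taken from the reactant at its lowest located minimum; one level serves throughout, B3LYP-D3(BJ)/def2-SVP, and the energies are electronic; no structure was relaxed in a solvent model: each such model acts on the gas-phase geometries as they are. The barrier of this step is 43.8 kcal/mol in a conductor-like polarizable continuum model of acetonitrile, 43.9 kcal/mol in the SMD (solvation model based on density) continuum model of acetonitrile, and the shift is +0.1 kcal/mol. Across the 74 steps counted in this class, the barrier shifts by a median of +0.4 kcal/mol, in eight of ten steps by +0.1 kcal/mol to +0.7 kcal/mol; this step is one of the counted; it lies at the lower edge of that span. With a further step of the class in view, the class's rule gives that step's barrier in the SMD model of acetonitrile as the one in the conductor-like model of acetonitrile plus 0.4 kcal/mol; the margin on that is 0.3 kcal/mol, the span's greatest distance from the median; no error of a continuum model is in that margin, only the spread of the shift; more than half of the median shift is margin here (0.3 kcal/mol of 0.4 kcal/mol): the direction carries to a further step, the size much less so. On the present step 43.8 kcal/mol plus 0.4 kcal/mol comes out at 44.2 kcal/mol, while the SMD model of acetonitrile gives 43.9 kcal/mol, so that 0.3 kcal/mol lies between the two, inside the margin; had nothing been added, only 0.1 kcal/mol would lie between the two: this step is served better without the rule.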